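On the drawing `CC(=O)[N-:5][N+:8](C)=[CH2:1].C[C:2]#[C:3]CC#N>>CC(=O)[N:5]1[N:8](C)[CH2:1][C:3](CC#N)=[C:2]1C`, the bonds to make are C1-C3 and N5-C2, two in all, and no two atoms come apart. In `[CH2:1]=[N+:8](C)[N-:5]C(C)=O` the methylene carbon C1 is double-bonded to N8, which also carries a methyl group and the positive charge, while N5 carries the acetyl group and the negative charge. C1-N8 drops to a single bond. In `C[C:2]#[C:3]CC#N`, C2 carries a methyl group, C3 carries a cyanomethyl group, and C3-C2 drops to a double bond. The methylene carbon ends up on the alkyne carbon with the cyanomethyl group, and N5 ends up on the one with the methyl group. The product `CC(=O)[N:5]1[C:2](C)=[C:3](CC#N)[CH2:1][N:8]1C` holds a five-membered ring of N5, N8, C1, C3 and C2.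

The step drawn here, read from left to right, is a 1,3-dipolar cycloaddition of an azomethine imine to an alkyne.

A chemist planning this step has two plain questions. How high is the pass between these two molecules and that ring? And how much does the figure depend on the level of theory chosen?

The saddle point and the minima on both sides were optimised at B3LYP-D3(BJ)/def2-SVP, and every other level is a single point on those same structures. Unless the sentence names something else, read every energy as electronic energy at B3LYP-D3(BJ)/def2-SVP in the gas phase and every barrier as measured from the separated molecules. Reaching the saddle point takes an 8.1 kcal/mol barrier above the separated molecules, in electronic energy at B3LYP-D3(BJ)/def2-SVP in the gas phase. Going all the way to the ring product, the calculation finds a -65.6 kcal/mol reaction energy between the separate, relaxed molecules of the two sides, in electronic energy at B3LYP-D3(BJ)/def2-SVP in the gas phase.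

Now the other levels in turn, beginning with a change of basis set alone, to B3LYP-D3(BJ)/6-31G(d). The single point on the saddle structure gives a 7.6 kcal/mol barrier above the separated molecules, in electronic energy at B3LYP-D3(BJ)/6-31G(d)//B3LYP-D3(BJ)/def2-SVP in the gas phase. For the whole reaction, the same treatment gives a -65.5 kcal/mol reaction energy between the separate, relaxed molecules of the two sides, in electronic energy at B3LYP-D3(BJ)/6-31G(d)//B3LYP-D3(BJ)/def2-SVP in the gas phase. With B3LYP-D3(BJ)/def2-SVP as the reference, B3LYP-D3(BJ)/6-31G(d)//B3LYP-D3(BJ)/def2-SVP moves the barrier, counted from the separated molecules, by no more than 0.5 kcal/mol, in electronic energy in the gas phase: the two values count as about the same.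

What does the pass read once functional and basis set both change? Take PBE0-D3(BJ)/def2-TZVP. The saddle structure now stands at a 10.6 kcal/mol barrier above the separated molecules, in electronic energy at PBE0-D3(BJ)/def2-TZVP//B3LYP-D3(BJ)/def2-SVP in the gas phase. The ring product comes with a -67.3 kcal/mol reaction energy between the separate, relaxed molecules of the two sides, in electronic energy at PBE0-D3(BJ)/def2-TZVP//B3LYP-D3(BJ)/def2-SVP in the gas phase. With B3LYP-D3(BJ)/def2-SVP as the reference, PBE0-D3(BJ)/def2-TZVP//B3LYP-D3(BJ)/def2-SVP gives a barrier, counted from the separated molecules, that is 2.5 kcal/mol higher, in electronic energy in the gas phase.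

Two levels remain, and they share a basis set: M06-2X/6-311+G(d,p) and ωB97X-D/6-311+G(d,p). The saddle structure comes out with a 12.5 kcal/mol barrier above the separated molecules, in electronic energy at M06-2X/6-311+G(d,p)//B3LYP-D3(BJ)/def2-SVP in the gas phase. Its partner figure for the ring is a -63.0 kcal/mol reaction energy between the separate, relaxed molecules of the two sides, in electronic energy at M06-2X/6-311+G(d,p)//B3LYP-D3(BJ)/def2-SVP in the gas phase. With B3LYP-D3(BJ)/def2-SVP as the reference, M06-2X/6-311+G(d,p)//B3LYP-D3(BJ)/def2-SVP gives a barrier, counted from the separated molecules, that is 4.4 kcal/mol higher, in electronic energy in the gas phase.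

The remaining level assigns the saddle structure a 13.0 kcal/mol barrier above the separated molecules, in electronic energy at ωB97X-D/6-311+G(d,p)//B3LYP-D3(BJ)/def2-SVP in the gas phase. Its figure for the complete step is a -65.5 kcal/mol reaction energy between the separate, relaxed molecules of the two sides, in electronic energy at ωB97X-D/6-311+G(d,p)//B3LYP-D3(BJ)/def2-SVP in the gas phase. With B3LYP-D3(BJ)/def2-SVP as the reference, ωB97X-D/6-311+G(d,p)//B3LYP-D3(BJ)/def2-SVP gives a barrier, counted from the separated molecules, that is 4.9 kcal/mol higher, in electronic energy in the gas phase.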